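Study notes on one step, starting from the groups at the reacting atoms. In the reactant `CCC(=O)[C@H:5]([CH:8]=[CH2:6])[N+:7](C)(C)[O-:9]`, C5 is a stereocentre: it bears one hydrogen, the carbonyl carbon of an ethyl ketone, N7, and a vinyl group built from C8 and C6. N7 carries two methyl groups and O9, with a formal plus charge on N7 and a formal minus charge on O9. C6 is the methylene end of the vinyl group. The product is `CCC(=O)/[CH:5]=[CH:8]\[CH2:6][O:9][N:7](C)C`.

The step drawn here, read from left to right, is a [2,3]-Meisenheimer rearrangement of an allylic amine oxide.

Reading across the two sides, C6-O9 forms, a new bond between the methylene end and the oxide oxygen. C5-N7 breaks, which takes the nitrogen off the carbon next to the ketone. C8-C5 rises to a double bond, and C6-C8 drops to a single bond. The new double bond is drawn cis, with the carbonyl carbon on C5 and C6 on C8 on the same side. C5 now holds one hydrogen, the carbonyl carbon and C8, and is no stereocentre. The formal charges on N7 and O9 are gone. O9 links C6 to N7, making an alkoxyamine at one end of the product and an enone at the other.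

One set of geometries, optimised at B3LYP-D3(BJ)/def2-SVP, serves both levels; the energies are electronic, in the gas phase; a reaction energy is the difference between the reactant and the product, each at its lowest located minimum. This step's reaction energy is -17.3 kcal/mol at B3LYP-D3(BJ)/def2-SVP and -13.5 kcal/mol at ωB97M-V/def2-TZVP: the reaction energy shifts by +3.8 kcal/mol. Among the 91 steps counted for this class, shifts run from +1.3 kcal/mol to +4.1 kcal/mol in eight cases of ten, with a median of +3.3 kcal/mol; this step is among those counted and lies inside that span. Given a further step of the class, add 3.3 kcal/mol to the value at B3LYP-D3(BJ)/def2-SVP, and the result estimates that step's reaction energy at ωB97M-V/def2-TZVP, give or take 2.0 kcal/mol (how far that span reaches from its median); that margin is on the change of level alone; in this class the margin exceeds half of the median shift (2.0 kcal/mol against 3.3 kcal/mol): eight of ten counted steps shift the same way, by anything from +1.3 kcal/mol to +4.1 kcal/mol, so the rule gives the direction rather than the size. Applied to this step, the rule turns -17.3 kcal/mol into -14.0 kcal/mol (plus 3.3 kcal/mol), against -13.5 kcal/mol at ωB97M-V/def2-TZVP; the difference, 0.5 kcal/mol, is inside the margin; the rule aside, 3.8 kcal/mol separates the value at B3LYP-D3(BJ)/def2-SVP from the value at ωB97M-V/def2-TZVP.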